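`CC(=O)[C:3]#[N+:9][O-:7].COB(OC)[CH:6]=[CH2:1]`

Two bonds have to be made: C3-C1 forms and O7-C6 forms. The partners are `CC(=O)[C:3]#[N+:9][O-:7]`, in which C3 carries an acetyl group and is drawn with a triple bond to N9, which in turn bears O7 with a formal negative charge, and `COB(OC)[CH:6]=[CH2:1]`, in which the methylene carbon C1 is doubly bonded to C6, the carbon that holds the dimethoxyboryl group. In the product `COB(OC)[C@H:6]1[O:7][N:9]=[C:3](C(C)=O)[CH2:1]1` the atoms C1, C3, N9, O7 and C6 make up a ring of five members. Within it C3-N9 drops to a double bond and C1-C6 drops to a single bond. The boron substituent stays on C6, next to the ring oxygen, and the acetyl group stays on C3.

The drawn structures leave several things open. How long are the two new bonds at the top of the climb? Where on the path does the transition state lie? How high is the barrier? And where do the two new bonds stand close to the product end?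

A few conventions come before any number. For the energies, the level is B3LYP-D3(BJ)/def2-SVP in the gas phase and the energies are given in electronic energy, unless something else is named; a barrier is counted from the complex of the two partners. For the bonds, bond orders are Wiberg bond orders in the IAO basis. As to the overall form of the route, the path has a single stage. The reacting atoms form a ring of five atoms at the saddle point, so both contacts, C3 to C1 and O7 to C6, exist in one and the same structure there.

The place to look at is the saddle point itself, with attention on the two gaps that close the ring. In the computed path, 31% into the stretch of the path in which the bonds change, the electronic energy at B3LYP-D3(BJ)/def2-SVP in the gas phase stands at 13.4 kcal/mol above the complex of the two partners; C3-C1 is 2.19 Å long (bond order 0.30), O7-C6 is 2.47 Å long (0.16). On the question of position, judged by how far the bond changes have come, the transition state is early.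

The height of the climb is then a barrier in electronic energy above the complex of the two partners at B3LYP-D3(BJ)/def2-SVP in the gas phase that comes to 13.4 kcal/mol. A single-point energy on the same geometry yields a barrier in electronic energy above the complex of the two partners at ωB97M-V/def2-TZVP//B3LYP-D3(BJ)/def2-SVP in the gas phase that comes to 16.0 kcal/mol.

Beyond the saddle point each new bond can be located by the place where its change is at the midpoint. For the carbon-carbon contact, C3-C1 reaches half of its change at 43% of the stretch of the path in which the bonds change. For the oxygen-carbon contact, O7-C6 reaches half of its change at 60% of that stretch.

What remains is the product end of the stretch, where the ring atoms approach the connectivity of the drawn heterocycle and the same two distances are again the quantities to read. According to the calculation, 96% into the stretch of the path in which the bonds change, the electronic energy at B3LYP-D3(BJ)/def2-SVP in the gas phase stands at 23.8 kcal/mol below the complex of the two partners; C3-C1 is 1.54 Å long (bond order 0.97), O7-C6 is 1.67 Å long (0.78).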